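One group is exchanged and nothing else. The terminal alkyne `[CH:1]#[C:6]C(C)(C)c1ccc(C#N)cc1` carries a 4-cyanophenyl group, and the terminal alkyne `[CH:1]#[C:6]C(C)(C)C(F)(F)F` carries a trifluoromethyl group in the very same place. That place is the quaternary carbon bonded to C6, which also holds two methyl groups. The exchanged group stands on no atom that gains a bond: the atom bearing it is the neighbour of C6.

Both members meet the same partner, `[Cl:7][C:8][Cl:4]`, whose carbon C8 bears two chlorines. The reaction as drawn for the 4-cyanophenyl member is `[Cl:7][C:8][Cl:4].CC(C)(c1ccc(C#N)cc1)[C:6]#[CH:1]>>CC(C)(c1ccc(C#N)cc1)[C:6]1=[CH:1][C@:8]1([Cl:7])[Cl:4]`. Two bonds form, C8-C1 and C8-C6, and C1-C6 is drawn triple on the left and double on the right. The drawn product holds a three-membered ring.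

Three things stay open. Does a group one atom removed from C6 reach the barrier at all? If it does, does it reach C8-C6, the new bond closest to it, or C8-C1 as well? And does it reach the end of the step?

The first question needs an energy scale. What follows is electronic energy at ωB97M-V/def2-TZVP on geometries from B3LYP-D3(BJ)/def2-SVP in the gas phase wherever nothing else is named, with each barrier counted from the separated molecules. Across the exchange, going from the trifluoromethyl member to the 4-cyanophenyl member lowers the barrier in electronic energy above the separated molecules at ωB97M-V/def2-TZVP//B3LYP-D3(BJ)/def2-SVP in the gas phase by 1.3 kcal/mol, from 3.1 kcal/mol to 1.8 kcal/mol.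

A barrier alone leaves the structures open, and each transition state needs a look of its own. By bond order is meant the Wiberg bond order in the IAO basis, by charge the IAO charge, at B3LYP-D3(BJ)/def2-SVP. How far along is each member at its saddle point? In the calculation, the transition state is early in both members.

Now C8-C6, the new bond at the carbon beside the exchanged group, and with it C8-C1 at the end bearing the hydrogen. The optimised structures answer for each member in turn: C8-C1 at the transition state of the 4-cyanophenyl member, 2.61 Å, is longer than C8-C6, 2.16 Å, and C8-C1 at the transition state of the trifluoromethyl member, 2.60 Å, is longer than C8-C6, 2.18 Å. Set side by side, the two members are about the same in the C8-C1 distance, the C8-C6 distance, the charge on C8 and the charge on C6, all at the transition state.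

The one reacting atom still to check is C1. Here the computed charges stand side by side: the charge on C1 at the transition state of the trifluoromethyl member, -0.17 e, is more positive than that at the transition state of the 4-cyanophenyl member, -0.20 e.

Does the exchange reach the end of the step, where the three-membered ring stands closed? For the whole step, the reaction energy in electronic energy between the separate, relaxed molecules of the two sides at ωB97M-V/def2-TZVP//B3LYP-D3(BJ)/def2-SVP in the gas phase for the trifluoromethyl member, -68.4 kcal/mol, and that for the 4-cyanophenyl member, -68.0 kcal/mol, are about the same.

A sceptic asks for one more check on the two members. The barrier in electronic energy above the separated molecules at B3LYP-D3(BJ)/def2-SVP in the gas phase for the 4-cyanophenyl member, -3.6 kcal/mol, is lower than that for the trifluoromethyl member, -1.9 kcal/mol.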